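`C[C:9]([CH:6]=[CH2:5])=[CH2:2].O=C1C=CC(=O)[CH:1]=[C:4]1F`

Question: for the addition of a methyl-substituted diene across the fluorine-bearing double bond of a quinone, how high is the barrier, how long are the two new bonds at the saddle point, and where on the path does that saddle point lie?

The forecaster thought at once of a cycloaddition in which a diene closes onto one carbon-carbon double bond of the quinone. It reasoned that both ends of this double bond stand next to carbonyl groups and that the alkene should therefore be hungry for electrons. The forecaster judged that the methyl group should make the diene a mild giver of electrons. From this pairing it expected a barrier below that of a diene and an alkene without such groups.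

On the two bond lengths the forecaster argued from the substituents. It reasoned that C4 carries the fluorine and becomes a carbon with four non-hydrogen neighbours, and that bonding there should cost more. The forecaster thought that the methyl group on C9 might push electron density toward C2, which would speak for bonding at C2. It judged that this push should be weak and that the fluorine end would oppose it. The forecaster concluded that C5-C1 should be the shorter contact at the saddle point and that C2-C4 should be the longer one, with no dramatic difference expected. Because it assumed an addition that releases energy, it expected an early saddle point.

Now the structures as drawn. The whole change is `C[C:9]([CH:6]=[CH2:5])=[CH2:2].O=C1C=CC(=O)[CH:1]=[C:4]1F>>C[C:9]1=[CH:6][CH2:5][C@@H:1]2C(=O)C=CC(=O)[C@:4]2(F)[CH2:2]1`. To fix the names, partner A is `[CH2:5]=[CH:6][C:9](=[CH2:2])C`, which bears C2, C5, C6 and C9, and partner B is `O=C1C=CC(=O)[C:4](F)=[CH:1]1`, which bears C1 and C4. C5 and C2 are the two methylene ends of the diene; C9 bears the methyl group and C6 a hydrogen. C5-C1 forms and C2-C4 forms. C6-C9 rises to a double bond. C5-C6 drops to a single bond, C9-C2 drops to a single bond, and C1-C4 drops to a single bond. The product `C[C:9]1=[CH:6][CH2:5][C@@H:1]2C(=O)C=CC(=O)[C@:4]2(F)[CH2:2]1` keeps the fluorine on C4 and the hydrogen on C1, at the junction of its two rings. At the transition state the reacting atoms form a ring of six atoms, and the arrangement is endo.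

The geometry comes next. The optimised saddle point has a single imaginary frequency of 450i cm-1, and along the path the bonds change in one stage. On the fluorine-free side of the quinone double bond it shows C5-C1 at 2.18 Å at the transition state. For that contact, the forecast of 2.15 Å for C5-C1 was 0.03 Å too short, which counts as a hit. At the fluorine-bearing carbon the calculation finds C2-C4 at 2.27 Å. The forecast of 2.35 Å for C2-C4 was 0.08 Å too long, which counts as a hit. At the far end of the path stand C5-C1 at 1.53 Å at the product end of the path and C2-C4 at 1.53 Å.

How is the electron flow between the two molecules set up? Among the frontier orbitals, the gap from the HOMO of partner A to the LUMO of partner B at B3LYP-D3(BJ)/def2-SVP, 2.5 eV, is smaller than the gap from the HOMO of partner B to the LUMO of partner A at B3LYP-D3(BJ)/def2-SVP, 7.0 eV. A word on definitions: bond orders are Wiberg bond orders in the IAO basis and charges are IAO charges, at B3LYP-D3(BJ)/def2-SVP. By this count, partner A has given up 0.18 e of charge at the transition state.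

The height of the climb needs a convention: energies are given in electronic energy at ωB97M-V/def2-TZVP//B3LYP-D3(BJ)/def2-SVP in the gas phase, unless something else is named, and a barrier is counted from the separated molecules. With the geometry method alone, the 22.2 kcal/mol of electronic energy to distort partner A, the 10.8 kcal/mol of electronic energy to distort partner B and the electronic interaction energy of -25.0 kcal/mol between them add up to the barrier of 8.0 kcal/mol in electronic energy above the separated molecules at B3LYP-D3(BJ)/def2-SVP in the gas phase. The product side lies at a reaction energy in electronic energy between the separate, relaxed molecules of the two sides at ωB97M-V/def2-TZVP//B3LYP-D3(BJ)/def2-SVP in the gas phase that comes to -47.2 kcal/mol. The refined energies yield a barrier in electronic energy above the separated molecules at ωB97M-V/def2-TZVP//B3LYP-D3(BJ)/def2-SVP in the gas phase that comes to 14.8 kcal/mol. As to this height, the blind forecast of 14.0 kcal/mol for the barrier in electronic energy above the separated molecules at ωB97M-V/def2-TZVP//B3LYP-D3(BJ)/def2-SVP in the gas phase was 0.8 kcal/mol too low, which counts as a hit.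

What remains is the place of the saddle point on the path. In bond-order terms, C5-C1 has made 37% of its change in bond order at the transition state, and C2-C4 has made 31% of its change in bond order. Across the pair, the two forming bonds have made 34% of their change in bond order on average. Regarding position, the blind forecast that the transition state would be early holds: the saddle point is early.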